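Which bonds change in the step drawn here, what does its barrier come to in two kinds of calculation on one set of geometries, and what allowance does that leave for a next step of its class? On the reacting atoms of `C[C:6]#[N+:8][O-:3].CC(=O)O[CH:2]=[C:7](C)C>>CC(=O)O[C@@H:2]1[C:6](C)=[N:8][O:3][C:7]1(C)C` sit a methyl group at C6, an acetoxy group and one hydrogen at C2, and two methyl groups at C7. The step drawn here, read from left to right, is a 1,3-dipolar cycloaddition of a nitrile oxide to an alkene.

One molecule, `C[C:6]#[N+:8][O-:3]`, is acetonitrile oxide. Its C6 carries the methyl group and a triple bond to N8; N8 carries the formal positive charge, and O3, bonded to N8, carries the formal negative charge. The other molecule, `CC(=O)O[CH:2]=[C:7](C)C`, is an enol acetate. Its C2 is the alkene carbon bonded to the ester oxygen, and C7 is the alkene carbon that holds the two methyl groups and bears no hydrogen. The carbonyl group of the acetate stands one oxygen away from C2 and is in none of the bonds that change.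

Two bonds form in the step. The bond C6-C2 forms between the carbon of the nitrile oxide and the alkene carbon that holds the acetoxy group. The bond O3-C7 forms between the oxygen of the nitrile oxide and the alkene carbon that holds the two methyl groups. In the same step, C6-N8 drops to a double bond and C2-C7 drops to a single bond. At the saddle point the reacting atoms form a ring of five atoms.

The product, `CC(=O)O[C@@H:2]1[C:6](C)=[N:8][O:3][C:7]1(C)C`, holds every atom of both molecules and has a new ring of five atoms, running C2, C6, N8, O3, C7. N8 and O3 bear no formal charge in it. C6 bears the methyl group and a double bond to N8, C7 bears O3 and the two methyl groups, and C2, drawn as a stereocentre of one configuration, bears C6, the acetoxy group and its hydrogen.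

Gas phase, electronic energies, barriers from the separated molecules; the geometries come from B3LYP-D3(BJ)/def2-SVP. This step's barrier reads 10.5 kcal/mol at B3LYP-D3(BJ)/def2-SVP and 15.0 kcal/mol at ωB97M-V/def2-TZVP, a move by +4.5 kcal/mol. In its class, 1,453 steps computed alike, the same change comes to +4.9 kcal/mol in the median and to between +3.8 kcal/mol and +5.7 kcal/mol in eight of ten: this step lies inside that span. In eight of ten or more of these steps the class's median, added to the barrier at B3LYP-D3(BJ)/def2-SVP, gave the barrier at ωB97M-V/def2-TZVP to within 1.1 kcal/mol: on a next step of the class computed alike allow for that much. This step's own sum, 15.4 kcal/mol, misses its barrier at ωB97M-V/def2-TZVP by 0.4 kcal/mol: within the allowance.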